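A: `O[N:7]1[CH:8]=N[CH2:1][CH:12]1O>>O/[N:7]=[CH:12]\O.N1=[CH:8][CH2:1]1` and `CC(C)(C#N)[CH2:9][OH:10]>>CC(C)(C#N)[CH:9]=[O:10].[H][H]`. Which of the two has the higher barrier, the splitting of the five-membered heterocycle into an open chain and a small ring or the loss of dihydrogen from the cyano alcohol, and is the gap between them the same width in electronic energy and in free energy?

B: Start with the heterocycle, and say what N7 bears.

A: The reactant `O[N:7]1[CH:8]=N[CH2:1][CH:12]1O` is a ring of five atoms: N7, C8, an unlabelled nitrogen, C1 and C12, which closes back to N7. N7 bears a hydroxyl group, and C12 bears another. C8 is a methine carbon with a double bond to the unlabelled nitrogen. C1 is a methylene group between that nitrogen and C12.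

B: C8 has two nitrogen neighbours, then. Name the bond it gives up.

A: N7-C8 breaks. Across the ring, C12-C1 breaks too. These two cuts divide the ring into a fragment of two atoms, N7 and C12, and a fragment of three atoms, C8, the unlabelled nitrogen and C1. C1-C8 forms and closes the second fragment to a ring of three atoms, `N1=[CH:8][CH2:1]1`, which keeps the double bond between C8 and its nitrogen. In the other fragment C12-N7 rises to a double bond. The result is `O/[N:7]=[CH:12]\O`, an open chain with a hydroxyl group at each end.

B: Trace the reacting atoms from C1 around.

A: C1, C8, N7, C12 and back to C1: the reacting atoms form a ring of four at the saddle point. Each of them is a carbon or a nitrogen. The unlabelled nitrogen, the two hydroxyl groups and all the hydrogens keep the neighbours they had.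

B: Now the alcohol, and the groups on the carbon next to C9.

A: The reactant `CC(C)(C#N)[CH2:9][OH:10]` is a primary alcohol. C9 is a methylene carbon that bears the hydroxyl oxygen O10. One of the two hydrogens on C9 is H9, and H10 is the hydrogen on O10. The neighbour of C9 is a quaternary carbon with two methyl groups and a cyano group.

B: Which bonds at C9 and O10 change?

A: C9-H9 breaks, and O10-H10 breaks. H9-H10 forms, and the two hydrogens leave as `[H][H]`. C9-O10 rises to a double bond. What remains is the aldehyde `CC(C)(C#N)[CH:9]=[O:10]`, with the two methyl groups and the cyano group untouched.

B: The ring there runs through C9, H9, H10 and O10.

A: Yes, the reacting atoms again form a ring of four at the saddle point, and two of the four are hydrogens.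

B: Compare the two tallies of bonds, and the two new double bonds.

A: In each reaction two bonds break, one bond forms, and one single bond rises to a double bond. The new double bond joins carbon and nitrogen in the first reaction, carbon and oxygen in the second. The new single bond joins two carbons in the first reaction, two hydrogens in the second. The first reaction takes a ring of five atoms apart and leaves a ring of three; no drawn molecule of the second reaction has a ring. The heterocycle holds two nitrogens and two oxygens. The alcohol holds one nitrogen, in its cyano group, and one oxygen. The heterocycle has a double bond from the start, and it stays; the alcohol has the triple bond of the cyano group, which stays too. Side by side, one or more of the bonds that form or break in the second reaction end at a hydrogen atom, in the first reaction none does; both start from one molecule and end as more than one.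

B: Go on, from the ring with its two hydroxyl groups to the cyano alcohol.

A: All barriers here stand at ωB97M-V/def2-TZVP on geometries from B3LYP-D3(BJ)/def2-SVP in the gas phase; each barrier is counted from the minimum at the reactant end of the path. Temperature 298.15 K; zero-point and thermal terms from a frequency calculation at B3LYP-D3(BJ)/def2-SVP. From electronic energy to free energy, the first reaction's barrier in kcal/mol reads 95.3 (electronic energy), 92.1 (zero-point energy added), 91.8 (enthalpy), 92.5 (free energy, harmonic, 1 atm), 92.5 (free energy, low modes after Grimme, 1 M). For the second reaction, in kcal/mol: 90.8 in electronic energy, 85.0 with zero-point energy, 84.8 as an enthalpy, 85.1 as a free energy (harmonic, 1 atm), 85.1 as a free energy (low modes after Grimme, 1 M). From 1 atm to 1 M neither free-energy barrier moves: in each reaction one species becomes one saddle point. What is left of the last step once the standard state is set aside, 0.0 in the first reaction and 0.0 kcal/mol in the second, is the low modes' treatment after Grimme.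

B: Now the heterocycle against the cyano alcohol.

A: For the ring cleavage and the dihydrogen loss, the first reaction's barrier is the higher in both: by 4.5 kcal/mol in electronic energy and by 7.4 kcal/mol in free energy (low modes after Grimme, 1 M), a gap wider by 2.9 kcal/mol. Take the heterocycle, with C1, C8, N7 and C12 for its reacting atoms: among the 2,894 reactions from one molecule with no hydrogen among the atoms whose bonds form or break, whose changing bonds close a ring of four, the zero-point step has a median of -1.9 and its first and last tenth at -3.3 and -0.8 kcal/mol: the first reaction's, -3.2 kcal/mol, lies between these two tenths. In the alcohol the reacting atoms are C9, H9, H10 and O10: -5.8 kcal/mol is the second reaction's zero-point step; the 1,127 reactions from one molecule with a hydrogen among the atoms whose bonds form or break, whose changing bonds close a ring of four, have a median of -3.7, with the first tenth at -4.9 and the last at -2.8 kcal/mol: it lies below the first.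

B: H9 and H10 leave the alcohol. The heterocycle keeps every hydrogen on its atom.

A: Heterocycle and alcohol set beside each other, adding zero-point energy moves the second reaction's barrier by -5.8 and the first reaction's by -3.2 kcal/mol: the second reaction's step is the lower by 2.6 kcal/mol. A count of the bonds to hydrogen in the two reactants comes next: the first reaction has six modes above 2,500 cm-1 in the reactant and six at the saddle point; the second has nine and seven; in both the first count equals the number of bonds to hydrogen atoms; the second reaction has two such modes fewer at its saddle point and two bonds to hydrogen that break, C9-H9 and O10-H10; the first reaction has none fewer and none that breaks. With the bonds to hydrogen set apart from the rest of each molecule, the modes above 2,500 cm-1 move the first reaction's barrier by -1.3 and the second's by -10.0 kcal/mol: the second reaction's part is the lower by 8.7 kcal/mol; all other modes together move the first's by -1.9 and the second's by +4.2 kcal/mol. In our pair, a ring cleavage among carbon and nitrogen atoms beside a loss of dihydrogen, the zero-point step is the lower where a hydrogen is among the atoms whose bonds form or break, as in 78 of 100 pairs of this kind. The modes above 2,500 cm-1 are the stretches of the bonds to hydrogen; in the second reaction the two bonds to hydrogen that break have no such stretch at the saddle point, and these stretches' zero-point energy comes off the barrier.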